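How far does the barrier of `[H]/N=[C:4](/C)[C:2](C)=[C:5](N)[NH2:3]>>C[C:2]#[C:5]N.[H]/N=[C:4](/C)[NH2:3]` differ between two kinds of calculation, and what do I allow for on a next step of its kind?

Start with what has to be made and broken: C4-N3 has to be made, while C2-C4 and C5-N3 have to be broken. A carbon-nitrogen bond forms, a carbon-carbon bond breaks, a carbon-nitrogen bond breaks and a carbon-carbon double bond becomes a triple bond: this step and the other members of its class, steps that start from one molecule, taken from a public data set and computed anew, share this pattern of bonds. Membership goes by the changing bonds and by which of them share an atom, not by what else the molecule bears; the largest member has 10 non-hydrogen atoms.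

Now read the reactant, `[H]/N=[C:4](/C)[C:2](C)=[C:5](N)[NH2:3]`, which is one open-chain molecule with three nitrogens. C2 carries a methyl group, is double-bonded to C5 and is singly bonded to C4. C5 carries two amino groups, and the nitrogen of one of them is N3. C4 is an imine carbon: it carries a methyl group and the imine nitrogen with its hydrogen. None of these three carbons bears a hydrogen of its own. N3 and C4 are not bonded in the reactant; they are linked through C5 and C2. At the saddle point, C2, C4, N3 and C5 form a ring of four atoms. The one molecule ends as two. In `C[C:2]#[C:5]N`, C5-C2 is a new triple bond, with the methyl group on C2 and the other amino group on C5. In `[H]/N=[C:4](/C)[NH2:3]`, the new C4-N3 bond puts the amino group of N3 on C4, beside the methyl group and the imine nitrogen.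

On geometries from B3LYP-D3(BJ)/def2-SVP throughout: electronic energies in the gas phase, with barriers from the minimum at the reactant end of the path. The barrier of this step: 85.1 kcal/mol at B3LYP-D3(BJ)/def2-SVP; 86.3 kcal/mol at ωB97M-V/def2-TZVP; the move, +1.2 kcal/mol. Of its class 56 steps are computed alike: for them that move has a median of +0.5 kcal/mol, and eight of ten lie between -3.4 kcal/mol and +5.5 kcal/mol: this step lies inside that span. A small median move, +0.5 kcal/mol: the allowance is what to mind; take the barrier at B3LYP-D3(BJ)/def2-SVP of a next step computed alike and add the median of its class; the barrier at ωB97M-V/def2-TZVP should lie within 5.0 kcal/mol of that: eight of ten or more of the counted steps lay inside. With nothing added this step's barrier at B3LYP-D3(BJ)/def2-SVP lies 1.2 kcal/mol from the one at ωB97M-V/def2-TZVP; the class's median brings it to 85.6 kcal/mol, which is 0.7 kcal/mol off: within the allowance. This step is itself among the 56 steps counted.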